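Which bonds change in the step `[CH3:5][OH:8].Fc1cc(F)cc([C:6](C(F)F)=[O:2])c1>>[CH2:5]=[O:8].Fc1cc(F)cc([C@@H:6](C(F)F)[OH:2])c1`, and what does its barrier come to in two kinds of calculation on one set of geometries?

The carbonyl carbon C6 of the ketone `[O:2]=[C:6](c1cc(F)cc(F)c1)C(F)F` carries two groups beside O2: a difluoromethyl group, whose carbon bears two fluorines and one hydrogen, and a phenyl ring with a fluorine at each of its two meta positions. Both groups are joined directly to C6. O2 is a terminal oxygen, double-bonded to C6. The other molecule, `[CH3:5][OH:8]`, is methanol: C5 carries three hydrogens, H5 among them, and a single bond to O8, and O8 carries H8 as its one hydrogen. As drawn, from left to right, this step is an uncatalysed transfer of two hydrogens from an alcohol to a carbonyl group.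

Four bonds to hydrogen change, in two pairs: two break and two form. In the pair at carbon, H5-C5 breaks and H5-C6 forms, and H5 ends on the carbonyl carbon of the ketone. In the pair at oxygen, O8-H8 breaks and H8-O2 forms, and H8 ends on the carbonyl oxygen. C5-O8 rises to a double bond and C6-O2 drops to a single bond. The ring, the difluoromethyl group and the two remaining hydrogens on C5 stay as they are on both sides of the arrow. New on the right are the carbon-oxygen double bond of formaldehyde, `C=O`, and the secondary alcohol `[OH:2][C@@H:6](c1cc(F)cc(F)c1)C(F)F`, with its hydroxyl group at O2 and with C6 drawn as a stereocentre of one defined configuration.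

The geometries come from B3LYP-D3(BJ)/def2-SVP; the barriers, electronic energies in the gas phase, count from the separated molecules. This step's barrier is 21.2 kcal/mol at B3LYP-D3(BJ)/def2-SVP and 27.3 kcal/mol at B3LYP-D3(BJ)/def2-TZVP: it moves by +6.1 kcal/mol. The 75 steps of its class computed alike show +5.4 kcal/mol in the median for that change, eight of ten between +4.5 kcal/mol and +6.1 kcal/mol: this step lies at the upper edge of that span. What to allow for on a next step of this class computed alike: 0.9 kcal/mol around the barrier at B3LYP-D3(BJ)/def2-SVP with the class's median added, as in eight of ten or more of these steps. For this step too the sum came within the allowance: 26.6 kcal/mol, 0.7 kcal/mol from its barrier at B3LYP-D3(BJ)/def2-TZVP; without the median added the miss is 6.1 kcal/mol; this step is one of the 75 steps counted.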